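The phenyl member: `O=c1o[c:5](-c2ccccc2)[cH:6][cH:4][cH:9]1.C[C:1]#[CH:7]>>C[C:1]1=[CH:7][C@H:9]2C(=O)O[C@:5]1(c1ccccc1)[CH:6]=[CH:4]2`. The trifluoromethyl member: `O=c1o[c:5](C(F)(F)F)[cH:6][cH:4][cH:9]1.C[C:1]#[CH:7]>>C[C:1]1=[CH:7][C@H:9]2C(=O)O[C@:5]1(C(F)(F)F)[CH:6]=[CH:4]2`. Each of the two reactions drawn here, read from left to right, is a Diels-Alder reaction of a 2-pyrone with an alkyne.

One thing changes between the two drawings: the group on C5, a phenyl group in the phenyl member and a trifluoromethyl group in the trifluoromethyl member. Everything else on the page is the same, and the partner in both is the alkyne propyne. The pyrone is a six-membered ring of five carbons and one oxygen, with a carbonyl on a carbon next to the ring oxygen. Walking round the ring from that oxygen, you meet C5, C6, C4, C9 and then the carbonyl carbon. In propyne, C1 carries the methyl group and C7 carries the hydrogen.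

In both members two bonds form, C9-C7 and C5-C1, and no bond breaks as drawn. The C7-C1 triple bond ends up as a double bond. C6-C5 and C9-C4 each drop to a single bond, and C4-C6 rises to a double bond. The changed group sits directly on a reacting atom: C5 is one end of the new C5-C1 bond.

Each product is a bridged bicyclic lactone with C5 and C9 as the bridgeheads. Three two-atom bridges join them: C1 and C7, C6 and C4, and the ring oxygen with the carbonyl carbon. The methyl group stays on C1, and C5 now holds the phenyl or trifluoromethyl group, the ring oxygen, C1 and C6.

Both members' barriers are counted from the separated molecules; a gap is called only where it is larger than 1.0 kcal/mol; the numbers compared are barriers at B3LYP-D3(BJ)/def2-SVP in the gas phase; both kinds of energy rest on the geometries computed at B3LYP-D3(BJ)/def2-SVP, and the harmonic frequencies are computed there too; 298.15 K and 1 atm, ideal gas, are the conditions of the free energies; the free energy, unlike the electronic energy, counts that two separate molecules give up free motion to reach one saddle point. In electronic energy the barrier is 20.2 kcal/mol for the phenyl member and 19.3 kcal/mol for the trifluoromethyl member; at 0.9 kcal/mol apart the two are too close to call. In free energy one finds a barrier of 34.1 kcal/mol for the phenyl member and of 32.9 kcal/mol for the trifluoromethyl member; between the two lies a gap of 1.2 kcal/mol, the trifluoromethyl member being the lower. Between electronic energy and free energy the two barriers move by +13.9 kcal/mol (the phenyl member) and +13.6 kcal/mol (the trifluoromethyl member): the gap (the trifluoromethyl member's barrier less the phenyl member's) goes from -0.9 kcal/mol to -1.2 kcal/mol and so moves by 0.3 kcal/mol. Across 533 counted pairs of 315 reactions in this class, a single barrier moves by a median of 13.3 kcal/mol, the gap of a pair by a median of 0.6 kcal/mol, signs left aside; eight of ten gaps keep within 1.9 kcal/mol; the order that is called in electronic energy, in 344 pairs, stands in free energy in 265, is turned round in 4 and is too close to call in 75; this pair is one of those counted. With a further pair of the class in view, the gap in electronic energy carries over to free energy as it is, within 1.9 kcal/mol in eight cases of ten; a single barrier is another matter: its median move, 13.3 kcal/mol, is at least twice the gap's, 0.6 kcal/mol; these numbers are on the change of the kind of energy alone, not on how true the harmonic treatment is. Here the gap moves by 0.3 kcal/mol and so lies within the 1.9 kcal/mol that eight of ten keep; in electronic energy the two are too close to call; in free energy the trifluoromethyl member has the lower barrier.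

How often such an estimate holds was counted on some computed cases of the class; for further cases it may hold less often.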